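Exam question: which bonds have to be made and broken in `CC(=O)[C:6]#[N+:5][O-:1].CC(C)[C:7]#[C:8]C>>CC(=O)[c:6]1[n:5][o:1][c:8](C)[c:7]1C(C)C`, and what barrier does the calculation give for this step? The bonds to be made are C6-C7 and O1-C8; no bond breaks outright as drawn, and the triple bonds C6-N5 and C7-C8 drop to double bonds. As drawn, from left to right, this step is a 1,3-dipolar cycloaddition of a nitrile oxide to an alkyne. The nitrile oxide `CC(=O)[C:6]#[N+:5][O-:1]` carries an acetyl group on C6, and its reacting chain runs from C6 through N5, which has the formal positive charge, to O1, which has the formal negative charge. The alkyne `C[C:8]#[C:7]C(C)C` is internal: C7 bears an isopropyl group and C8 bears a methyl group. The pairing as drawn puts O1 on the carbon with the methyl group and C6 on the carbon with the isopropyl group. At the saddle point the reacting atoms form a ring of five atoms. The product `CC(=O)[c:6]1[n:5][o:1][c:8](C)[c:7]1C(C)C` is an isoxazole: a new five-membered ring in which O1 is bonded to N5 and C8, and the acetyl, isopropyl and methyl groups stand on C6, C7 and C8. Barriers from the complex of the two partners, in electronic energy, in the gas phase, on geometries optimised at B3LYP-D3(BJ)/def2-SVP. -2.3 kcal/mol: by so much this step's barrier moves from M06-2X/def2-TZVP, 20.0 kcal/mol, to ωB97M-V/def2-TZVP, 17.7 kcal/mol. The class's own record, 37 steps computed alike: a median move of -2.2 kcal/mol, eight of ten from -3.4 kcal/mol to -1.4 kcal/mol: this step lies inside that span. Take the barrier at M06-2X/def2-TZVP of a next step computed alike and add the median of its class; the barrier at ωB97M-V/def2-TZVP should lie within 1.2 kcal/mol of that: no fewer than eight of ten counted steps lay within the allowance. This step itself: 20.0 kcal/mol at M06-2X/def2-TZVP against 17.7 kcal/mol at ωB97M-V/def2-TZVP, 2.3 kcal/mol apart; with the median added 17.8 kcal/mol, 0.1 kcal/mol apart: within the allowance. This step belongs to the 37 steps counted.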